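You asked which bonds change in this step, and the drawing gives the answer at once: `[Pd:4]([Br:3])(<-[P:6](C(C)(C)C)(C(C)(C)C)c1ccccc1-c1ccccc1)[CH2:5][CH2:1]c1c(NC(N[C@H](C)c2ccccc2)=O)cccc1>>[PdH:4]<-1([Br:3])(<-[P:6](C(C)(C)C)(c2ccccc2-c2ccccc2)C(C)(C)C)<-[CH2:5]=[CH:1]1c1ccccc1NC(=O)N[C@@H](c1ccccc1)C`

As drawn, Pd4-H1 forms, and C1-H1 breaks; C1 joins Pd4 as part of the bound alkene. The step is the loss of a beta hydrogen from a palladium alkyl to the metal. Every figure below comes from a single calculation. Coordinates and energies were obtained with a neural network potential named OrbMol v2. Now read the drawing from the metal outward. At the start Pd4 bears a biphenylyl di-tert-butylphosphine and bromide. The third group on Pd4 is the alkyl chain, where C5 is a methylene carbon and C1, its neighbour, carries H1 and an aryl ring. That ring bears a urea at the position next to the carbon attached to C1. The far nitrogen of the urea holds a phenylethyl group with a defined stereocentre. This whole arm keeps its bonds through the step, and the action stays among H1, C1, C5 and Pd4.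

Some things stay open in the drawing. Is H1 free of the metal before the step begins? Though it is not drawn, at the start H1 and C1 are already held by Pd4, an agostic contact. Where does each group stand around Pd4? At the start C5 stands across Pd4 from P6, at the end the former H1 from Br3; rearranged forms were left out.

Now take the shape at each point. How far has the hydrogen travelled at the transition state? C1-H1 is 1.19 Å at the start and 1.64 Å at the transition state, and at the transition state Pd4-H1 is 1.54 Å, at the end 1.51 Å. What happens between the metal and the carbons? Pd4-C1 goes from 2.33 Å at the start to 2.28 Å at the saddle point, and Pd4-C5 runs from 2.01 Å at the start to 2.15 Å in the transition state and to 2.35 Å at the end. Does the carbon pair reach alkene length? C5-C1 is 1.48 Å at the start, 1.40 Å in the transition structure and 1.36 Å at the end. What do the remaining ligands do? Pd4-P6 is 2.44 Å at the start, 2.36 Å in the transition state and 2.30 Å at the end, and Pd4-Br3 is 2.49 Å at the start, 2.55 Å at the saddle and 2.59 Å at the end. How does the bromide sit against C5? At the start the angle C5-Pd4-Br3 is 87°, at the transition state 86°, at the end 79°.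

Last come the energies, and their origin matters. OrbMol v2 imitates ωB97M-V/def2-TZVPD; a small network trained at this level on similar steps corrected the electronic energies. Here is how to read them. Barriers start from the first minimum, in gas-phase electronic energy. The hydrogen crosses a 3.1 kcal/mol barrier on its way to the metal. The path began from a single initial conformer. The end lies at 0.8 kcal/mol against the start, which counts as level. In one direction, forward or back, the barrier lies near the method's error. Zero-point energy is left out of the electronic energies, and a hydrogen moves in this step.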